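What happens to a barrier, and to the two bonds being made, when one group on a reacting carbon is swapped for another? Here is the reaction as drawn for the cyclopropyl member: `CC(=O)O/[CH:7]=[CH:4]/[CH:8]=[CH2:2].C1CC1[CH:5]=[S:6]>>CC(=O)O[C@H:7]1[CH:4]=[CH:8][CH2:2][S:6][C@@H:5]1C1CC1`. The phenyl member takes the same diene and this partner: `c1ccc([CH:5]=[S:6])cc1`.

Read the labels with me. The diene runs C7, C4, C8, C2, with the acetoxy group on C7 and a methylene end at C2. The partner brings C5 and S6. Two bonds form, C7-C5 and C2-S6, and a six-membered ring closes with sulfur in it. On the way to the product, C4-C8 rises to a double bond, C7-C4 drops to a single bond, C8-C2 drops to a single bond, and C5-S6 drops to a single bond.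

What differs between the two reactions? Only the group on C5: cyclopropyl in one, phenyl in the other. The change sits directly on a reacting atom. C5 is one end of the new bond C7-C5. That leaves you with open questions. What becomes of the barrier? Do the bond at C5 and the bond at S6 answer in the same way? Where does the charge sit?

Before any energy, note the setting, unless another is named: electronic energy, ωB97M-V/def2-TZVP//B3LYP-D3(BJ)/def2-SVP, the gas phase, with a barrier measured from the separated molecules. Now, what does the swap do? Going from the cyclopropyl member to the phenyl member lowers the barrier in electronic energy above the separated molecules at ωB97M-V/def2-TZVP//B3LYP-D3(BJ)/def2-SVP in the gas phase by 3.5 kcal/mol, from 11.8 kcal/mol to 8.3 kcal/mol. A second pair of barriers belongs beside these: the barrier in electronic energy above the separated molecules at B3LYP-D3(BJ)/def2-SVP in the gas phase for the phenyl member, 2.3 kcal/mol, is lower than that for the cyclopropyl member, 5.9 kcal/mol.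

Turn to the transition states. In each member the reacting atoms form a ring of six atoms, and each transition state is exo. For what comes next, the bond orders are of Wiberg's kind, in the IAO basis and the charges are IAO charges, at B3LYP-D3(BJ)/def2-SVP. How far has the step come? The transition state is early in both members.

Start at the carbon that carries the change. How long is C7-C5? C7-C5 at the transition state of the phenyl member, 2.41 Å, is longer than that bond at the transition state of the cyclopropyl member, 2.30 Å. Then cross to the other end of the diene. What about C2-S6, the bond to sulfur? C2-S6 at the transition state of the phenyl member, 2.29 Å, is shorter than that bond at the transition state of the cyclopropyl member, 2.41 Å. Take the phenyl member on its own for a moment: at the transition state of the phenyl member, C2-S6 is further along than C7-C5.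

Now the charges on the two atoms of the partner. On the carbon, the charge on C5 at the transition state of the cyclopropyl member, -0.24 e, is more positive than that at the transition state of the phenyl member, -0.27 e. On the sulfur, the charge on S6 at the transition state of the cyclopropyl member, -0.05 e, is more negative than that at the transition state of the phenyl member, 0.00 e. And the two ends of the diene? The two members are about the same in the charge on C7 and the charge on C2, all at the transition state.

Where does the step end? The reaction energy in electronic energy between the separate, relaxed molecules of the two sides at ωB97M-V/def2-TZVP//B3LYP-D3(BJ)/def2-SVP in the gas phase for the cyclopropyl member, -41.2 kcal/mol, and that for the phenyl member, -40.3 kcal/mol, are about the same.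

Does the C7-C5 distance at the transition state go along with the barrier here?

In this pair the lower barrier in electronic energy above the separated molecules at ωB97M-V/def2-TZVP//B3LYP-D3(BJ)/def2-SVP in the gas phase goes with the longer C7-C5 distance at the transition state.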